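The bonds to be made and broken between labelled atoms are read from the drawn reaction, `COC(=O)[C:6]1=[CH:9][C:4](=O)[C:7]1(C)C>>COC(=O)[C:6]([CH:9]=[C:4]=O)=[C:7](C)C`. The step drawn here, read from left to right, is an electrocyclic ring opening of a cyclobutenone to a vinylketene. The reactant, `COC(=O)[C:6]1=[CH:9][C:4](=O)[C:7]1(C)C`, holds a four-membered ring of C4, C7, C6 and C9. C4 is the ketone carbon of that ring and carries the carbonyl oxygen, C7 bears two methyl groups, C6 bears the methyl ester group, and C9 bears one hydrogen. C4-C7 breaks, and it is the one bond lost outright; no new bond appears between atoms that stand apart in the reactant. C9-C6, the double bond of the ring, drops to a single bond. C4-C9 rises to a double bond, and C6-C7 rises to a double bond. The product, `COC(=O)[C:6]([CH:9]=[C:4]=O)=[C:7](C)C`, is an open chain in which C4 is the ketene carbon, bonded only to oxygen and C9. C9 links this ketene unit to C6, and C6 now carries the ester group, C9 and the doubly bonded C7, whose two methyl groups end the chain. One level serves throughout, B3LYP-D3(BJ)/def2-SVP, and the energies are electronic; a solvent model enters by single points alone, on the geometries optimised in the gas phase; a barrier is counted from the reactant at its lowest located minimum. From the gas phase to a conductor-like polarizable continuum model of toluene this step's barrier goes from 27.4 kcal/mol to 28.1 kcal/mol, a shift of +0.7 kcal/mol with the change of medium. With 919 steps of this class counted, the median of the shifts is +0.8 kcal/mol, and +0.3 kcal/mol to +1.1 kcal/mol is the span of eight in ten; this step belongs to those counted and lies within that span. Turning to a further step of this class, add 0.8 kcal/mol to its barrier in the gas phase to estimate the one in the conductor-like model of toluene, in most cases within 0.5 kcal/mol, the span's greatest distance from the median; no error of a continuum model is in that margin, only the spread of the shift; more than half of the median shift is margin here (0.5 kcal/mol of 0.8 kcal/mol): the direction carries to a further step, the size much less so. Taking this step as the case, 27.4 kcal/mol plus 0.8 kcal/mol is 28.2 kcal/mol, while the conductor-like model of toluene gives 28.1 kcal/mol, a distance of 0.1 kcal/mol, inside the margin; without the 0.8 kcal/mol of the rule the gap is 0.7 kcal/mol.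

How often such an estimate holds was counted on some computed cases of the class; for further cases it may hold less often.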